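`Fc1cccc(/[CH:7]=[CH:1]\[CH2:6][O:9][C:5]#[N:8])c1>>Fc1cccc([C@@H:7]([N:8]=[C:5]=[O:9])[CH:1]=[CH2:6])c1`

`C1CCC(/[CH:7]=[CH:1]\[CH2:6][O:9][C:5]#[N:8])C1>>C1CCC([C@@H:7]([N:8]=[C:5]=[O:9])[CH:1]=[CH2:6])C1`

Taken from left to right as drawn, the one reaction is a [3,3]-sigmatropic rearrangement of an allylic cyanate or thiocyanate to an isocyanate or isothiocyanate and so is the other.

Same in both the 3-fluorophenyl member and the cyclopentyl member: the labelled chain of atoms, in the order C7, C1, C6, O9, C5, N8. On the left-hand side of each stands an allylic cyanate: oxygen O9 sits on the methylene carbon C6, and the cyano group, C5 and N8, sits on O9. On the right-hand side of each stands an isocyanate: N8 sits on C7, O9 is the terminal atom of the isocyanate group, and C6 is the methylene end of a terminal alkene.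

The right-hand side has a new bond, N8-C7, and O9-C6 is gone. C6-C1 and C5-O9 are single on the left-hand side and double on the right-hand side. C1-C7 is double on the left-hand side and single on the right-hand side. N8-C5 is triple on the left-hand side and double on the right-hand side.

The changed group is the 3-fluorophenyl ring in the one member and the cyclopentyl ring in the other. On both sides it is bound through a ring carbon directly to C7, an atom whose bonds change. The fluorine stands meta to that ring carbon.

Right-hand side less left-hand side, taken between the reactant and the product, each at its lowest located minimum: that is either member's reaction energy; neither the kind of energy nor the medium changes: each number is an electronic reaction energy in the gas phase; lower means more negative or less positive, and a lower member is named only where the two differ by more than 1.0 kcal/mol; reactants and products keep the structures optimised at B3LYP-D3(BJ)/def2-SVP, at whichever level their energy is computed.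

The 3-fluorophenyl member's reaction energy at B3LYP/def2-SVP amounts to -27.1 kcal/mol, the cyclopentyl member's to -28.3 kcal/mol; the cyclopentyl member's reaction energy is the lower of the two, by 1.2 kcal/mol.

At B3LYP-D3(BJ)/def2-SVP, -27.9 kcal/mol is computed as the reaction energy of the 3-fluorophenyl member, -30.2 kcal/mol as that of the cyclopentyl member: a difference of 2.3 kcal/mol, and the cyclopentyl member lies lower.

Subtracting the 3-fluorophenyl member's reaction energy from the cyclopentyl member's gives the energy of a formal exchange: the cyclopentyl member's reaction forwards, the 3-fluorophenyl member's backwards.

The step from B3LYP/def2-SVP to B3LYP-D3(BJ)/def2-SVP changes the reaction energy of the 3-fluorophenyl member by -0.8 kcal/mol and that of the cyclopentyl member by -1.9 kcal/mol; the difference between the two changes by 1.1 kcal/mol, from -1.2 kcal/mol to -2.3 kcal/mol.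

Within the class (206 counted pairs from 148 reactions), 0.7 kcal/mol is the median size of a difference's change, 1.0 kcal/mol that of a reaction energy's shift; in eight pairs out of ten the change is 1.4 kcal/mol or less; for the 144 pairs that can be ranked at B3LYP/def2-SVP, the ranking at B3LYP-D3(BJ)/def2-SVP is the same in 125, reversed in none and too close to call in 19; this pair was itself counted.

For one more pair from the class, take the difference as it stands at B3LYP/def2-SVP and use that value at B3LYP-D3(BJ)/def2-SVP: eight pairs out of ten stay within 1.4 kcal/mol; in 125 of the 144 ranked pairs the lower member stays the same; single reaction energies are shifted more, but less than twice as much: 1.0 kcal/mol against 0.7 kcal/mol in the median; what is measured is the change of level, not the error of either level.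

Held against that rule, this pair's difference changes by 1.1 kcal/mol, within the rule's 1.4 kcal/mol; the cyclopentyl member stays the lower member, at B3LYP/def2-SVP and at B3LYP-D3(BJ)/def2-SVP.

How often such an estimate holds was counted on some computed cases of the class; for further cases it may hold less often.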